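`C/[C:8]([CH3:4])=[C:9](\C)[CH-:1][N+:3]#[C:2]c1c(F)c(F)c(F)c(F)c1F`

Notes to self. The bond to make is H4-C2, the bond to break is H4-C4. The step as drawn: `C/[C:8]([CH3:4])=[C:9](\C)[CH-:1][N+:3]#[C:2]c1c(F)c(F)c(F)c(F)c1F>>C[C:8](=[CH2:4])/[C:9](C)=[CH:1]\[N:3]=[CH:2]\c1c(F)c(F)c(F)c(F)c1F`. The step drawn here, read from left to right, is a [1,6] shift of hydrogen from a methyl group, cis to the dipole on the far carbon of the vinyl group, to the nitrile carbon of a C-vinyl nitrile ylide, giving a 2-azatriene.

Left side first, atom by atom. C4 is a methyl carbon on C8. C8 also carries a second methyl group and is double-bonded to C9. C9 carries a methyl group of its own and is joined to C1. C1 bears one hydrogen and the formal minus charge. N3 bears the formal plus charge, is joined to C1 and carries the triple bond to C2. C2 holds the pentafluorophenyl ring, with five fluorines on it, and that ring is drawn the same on both sides. So the chain between the two carbons that trade H4 runs C4, C8, C9, C1, N3, C2. Counting C4 as one, C2 is atom six of that chain.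

Now the right side. The former H4 sits on C2, which keeps the ring. C4 is a terminal methylene, double-bonded to C8. C9 is double-bonded to C1. Both formal charges are gone. On the drawing, C4-C8 rises to a double bond, C9-C1 rises to a double bond, N3-C2 drops to a double bond, and C8-C9 drops to a single bond. The methyl groups on C8 and C9 stay on those carbons.

Conventions for everything below. Here the level is B3LYP-D3(BJ)/def2-SVP in the gas phase, energies are told in electronic energy and a barrier is measured from the minimum at the reactant end of the path, save where something else is named. By bond order is meant the Wiberg bond order in the IAO basis, by charge the IAO charge. The path runs in one stage.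

What do H4-C2 and H4-C4 measure at the opening of the stretch? Once 1% of the stretch of the path in which the bonds change lies behind, the electronic energy at B3LYP-D3(BJ)/def2-SVP in the gas phase has come to 4.6 kcal/mol above the minimum at the reactant end of the path; H4-C2 measures 2.07 Å (bond order 0.05), H4-C4 measures 1.11 Å (0.89).

Where does the transition state lie? The transition state comes at 55% of the stretch of the path in which the bonds change. The two forming and breaking bonds have made 40% of their change in bond order at the transition state, on average: by that measure (under 40% early, over 60% late) it is central; where it lies on the way, in per cent of the stretch, is another measure.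

How high is the barrier? The calculation gives a barrier that comes to 9.3 kcal/mol above the minimum at the reactant end of the path, in electronic energy at B3LYP-D3(BJ)/def2-SVP in the gas phase. Beside it stands a barrier that comes to 13.4 kcal/mol above the minimum at the reactant end of the path, in electronic energy at ωB97M-V/def2-TZVP//B3LYP-D3(BJ)/def2-SVP in the gas phase.

Which carbon holds H4 at the far part of the stretch? Once 96% of the stretch of the path in which the bonds change lies behind, the electronic energy at B3LYP-D3(BJ)/def2-SVP in the gas phase has come to 6.5 kcal/mol below the minimum at the reactant end of the path; H4-C2 measures 1.10 Å (bond order 0.86), H4-C4 measures 1.97 Å (0.05).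

The point at 96% of that stretch is not the path's end: its energy stands 13.4 kcal/mol above the minimum at the product end of the path. The step has a reaction energy of -19.9 kcal/mol between the minima at the two ends of the path, in electronic energy at B3LYP-D3(BJ)/def2-SVP in the gas phase.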